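The forecaster had the drawn structures in front of it and was told which bonds change; no energy, length or charge from the calculation could reach it. The reaction as drawn is `C[Si](C)(C)Cc1ccc(-[c:9]2[n:8][s:4][c:2](=O)[o:6]2)s1>>C[Si](C)(C)Cc1ccc([C:9]#[N+:8][S-:4])s1.O=[C:2]=[O:6]`. As drawn, from left to right, this step is a loss of carbon dioxide from a 1,3,4-oxathiazol-2-one to a nitrile sulfide.

What can anyone read off this drawing? C9, N8, S4, C2 and O6 make up a five-membered ring. C2 carries an exocyclic oxygen, and C9 carries a thiophene ring. That thiophene ring bears a trimethylsilylmethyl group at its other carbon next to sulfur. Two ring bonds must break, C9-O6 and S4-C2. C2 then leaves with O6 and its exocyclic oxygen as carbon dioxide. C9, N8 and S4 stay on the thiophene ring as a nitrile sulfide, with C9-N8 drawn triple in the product and C2-O6 drawn double.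

What has to be known beyond this drawing is how high the climb is, how long the two breaking bonds are at the saddle point, and where on the path that saddle point lies. The forecaster reasoned that releasing carbon dioxide would help the step, but the reactive nitrile sulfide would cost energy. It expected the thiophene ring to lower the barrier a little by spreading the charge of the dipole. The forecaster judged S4-C2 to be a long and soft bond that should stretch readily. It thought C9-O6 a shorter single bond with some conjugation into the ring. It expected S4-C2 to be stretched further from its own length than C9-O6 at the transition state. The forecaster pictured the transition state roughly midway along this motion and judged it central.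

Now the calculation, one question at a time. A single length at the saddle point means little without the starting length, so both ends of the path are needed. How far does C9-O6 stretch? The path sets out from a C9-O6 distance of 1.37 Å at the reactant end of the path and reaches a C9-O6 distance of 2.05 Å at the transition state. The forecast of 1.95 Å for C9-O6 was 0.10 Å too short, which counts as a hit. And what of S4-C2? The optimised structures carry an S4-C2 distance of 1.79 Å at the reactant end of the path and an S4-C2 distance of 2.17 Å at the transition state. The forecast of 2.40 Å for S4-C2 was 0.23 Å too long. The guess that S4-C2 would be stretched further from its own length than C9-O6 does not hold: C9-O6 is the more stretched of the two.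

A length says how far two atoms stand apart; how much bond remains is a separate question. The bond orders are of Wiberg's kind, in the IAO basis and the charges are IAO charges, at B3LYP-D3(BJ)/def2-SVP. For the two breaking bonds the calculation finds C9-O6 with a bond order of 0.27 at the transition state and S4-C2 with a bond order of 0.54. Beside them the structure carries C9-N8 with a bond order of 2.18 and C2-O6 with a bond order of 1.54. How far along the way does that put each breaking bond? C9-O6 has covered 74% of the way to its product bond order, and S4-C2 has covered 48% of the way to its product bond order. On average the two breaking bonds stand at 61% of their change in bond order. The blind forecast that the transition state would be central does not hold: this is a late transition state.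

Two bonds break in this step. What shape does the path take? The path runs in one stage. The saddle point has a synchronicity of 0.79 at the transition state. As for the sequence, along the path C9-O6 changes before S4-C2.

Where does the charge sit as the ring opens? Each atom needs both ends of the comparison to mean anything. At the ring oxygen the calculation has O6 with a charge of -0.30 e at the reactant end of the path and O6 with a charge of -0.44 e at the transition state. The carbon that leaves with it shows C2 with a charge of 0.37 e at the reactant end of the path and C2 with a charge of 0.51 e at the transition state. On the fragment that stays, the sulfur has S4 with a charge of 0.35 e at the reactant end of the path and S4 with a charge of 0.11 e at the transition state. The ring carbon bonded to the thiophene has C9 with a charge of 0.32 e at the reactant end of the path and C9 with a charge of 0.29 e at the transition state.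

Energy comes last here, once the geometry is settled, and it needs a convention. Energies are given in electronic energy at ωB97M-V/def2-TZVP//B3LYP-D3(BJ)/def2-SVP in the gas phase, unless something else is named, and a barrier is counted from the minimum at the reactant end of the path. What does the whole step cost from end to end? The calculation puts it at a reaction energy in electronic energy between the minima at the two ends of the path at ωB97M-V/def2-TZVP//B3LYP-D3(BJ)/def2-SVP in the gas phase that comes to 17.5 kcal/mol. Does a surrounding medium move the climb? Going from the gas phase to the SMD (solvation model based on density) continuum model of acetonitrile at B3LYP-D3(BJ)/def2-SVP, in electronic energy, lowers the barrier, counted from the reactant at its lowest located minimum, by 1.6 kcal/mol. Going from the gas phase to the SMD (solvation model based on density) continuum model of toluene at B3LYP-D3(BJ)/def2-SVP, in electronic energy, lowers the barrier, counted from the reactant at its lowest located minimum, by 1.1 kcal/mol. How high is the barrier itself, and how much does the answer hang on the method? With the saddle point and the minima on both sides kept as optimised at B3LYP-D3(BJ)/def2-SVP, the barrier in electronic energy above the minimum at the reactant end of the path in the gas phase comes to 33.3 kcal/mol at B3LYP-D3(BJ)/def2-SVP, 33.9 kcal/mol at B3LYP/6-31G(d), 32.5 kcal/mol at B3LYP-D3(BJ)/def2-TZVP, 40.9 kcal/mol at M06-2X/6-31G(d) and 41.0 kcal/mol at ωB97M-V/def2-TZVP. The blind forecast of 31.0 kcal/mol for the barrier in electronic energy above the minimum at the reactant end of the path at ωB97M-V/def2-TZVP//B3LYP-D3(BJ)/def2-SVP in the gas phase was 10.0 kcal/mol too low.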